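`COC(=O)[C:9]1=[CH:7][CH:4]=[CH:5]C1.FC(F)(F)[CH:8]=[O:3]`

Bonds to be made and broken: C9-C8 forms and C5-O3 forms, which joins the aldehyde `[O:3]=[CH:8]C(F)(F)F` across the two ends of the diene `COC(=O)[C:9]1=[CH:7][CH:4]=[CH:5]C1`. Inside the diene, C9-C7 drops to a single bond, C4-C5 drops to a single bond, and C7-C4 rises to a double bond. In the aldehyde, C8-O3 drops to a single bond. C9 carries the ester group and C8 the trifluoromethyl group, so the new carbon-carbon bond links the two substituted carbons. The product is the bicycle `COC(=O)[C@]12C=C[C@H](C1)O[C@H]2C(F)(F)F`. Labelled version for later: `COC(=O)[C:9]1=[CH:7][CH:4]=[CH:5]C1.FC(F)(F)[CH:8]=[O:3]>>COC(=O)[C@@:9]12C[C@@H:5]([CH:4]=[CH:7]1)[O:3][C@H:8]2C(F)(F)F`.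

At the saddle point the reacting atoms C9, C7, C4, C5, O3 and C8 make a ring of six atoms, and the approach is endo.

Convention for everything below: the level is B3LYP-D3(BJ)/def2-SVP in the gas phase and the energies are given in electronic energy, unless something else is named; a barrier is counted from the separated molecules. All structures, saddle point and minima alike, were optimised at that level alone; any other level named below is a single point on those structures.

What I want to have on hand: how high is the barrier at the geometry's own level, and what does each of the other four levels do to that number? Shifts come before the barriers, taking the levels by name, with the two basis sets of the same name side by side at the end.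

Starting with the change of name and basis set, set against B3LYP-D3(BJ)/def2-SVP, M06-2X/6-311+G(d,p)//B3LYP-D3(BJ)/def2-SVP raises the barrier, counted from the separated molecules, by 2.7 kcal/mol, both in electronic energy in the gas phase. Next level: set against B3LYP-D3(BJ)/def2-SVP, PBE0-D3(BJ)/def2-SVP//B3LYP-D3(BJ)/def2-SVP lowers the barrier, counted from the separated molecules, by 2.8 kcal/mol, both in electronic energy in the gas phase. Then the third: set against B3LYP-D3(BJ)/def2-SVP, ωB97X-D/def2-SVP//B3LYP-D3(BJ)/def2-SVP raises the barrier, counted from the separated molecules, by 2.2 kcal/mol, both in electronic energy in the gas phase. And with the other basis set, set against B3LYP-D3(BJ)/def2-SVP, ωB97X-D/def2-TZVP//B3LYP-D3(BJ)/def2-SVP raises the barrier, counted from the separated molecules, by 8.0 kcal/mol, both in electronic energy in the gas phase.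

Now the barriers themselves, same order: with the saddle point and the minima on both sides kept as optimised at B3LYP-D3(BJ)/def2-SVP, the barrier in electronic energy above the separated molecules in the gas phase comes to 8.2 kcal/mol at B3LYP-D3(BJ)/def2-SVP, 10.9 kcal/mol at M06-2X/6-311+G(d,p), 5.3 kcal/mol at PBE0-D3(BJ)/def2-SVP, 10.4 kcal/mol at ωB97X-D/def2-SVP and 16.1 kcal/mol at ωB97X-D/def2-TZVP.

Reaction energies, kept apart from the barriers. The geometry's own level has a reaction energy of -13.8 kcal/mol in electronic energy between the separate, relaxed molecules of the two sides at B3LYP-D3(BJ)/def2-SVP in the gas phase. The single points then give a reaction energy of -16.7 kcal/mol in electronic energy between the separate, relaxed molecules of the two sides at M06-2X/6-311+G(d,p)//B3LYP-D3(BJ)/def2-SVP in the gas phase. After that comes a reaction energy of -22.1 kcal/mol in electronic energy between the separate, relaxed molecules of the two sides at PBE0-D3(BJ)/def2-SVP//B3LYP-D3(BJ)/def2-SVP in the gas phase. The fourth entry is a reaction energy of -19.1 kcal/mol in electronic energy between the separate, relaxed molecules of the two sides at ωB97X-D/def2-SVP//B3LYP-D3(BJ)/def2-SVP in the gas phase. Closing the set is a reaction energy of -11.5 kcal/mol in electronic energy between the separate, relaxed molecules of the two sides at ωB97X-D/def2-TZVP//B3LYP-D3(BJ)/def2-SVP in the gas phase.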